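I begin with the drawing. `c1([C:6]#[CH:8])c(-c2nc(Nc3cccc(C)c3)sc2)ccnc1.[N-:1]=[N+:5]=[N:9]C1CCCCC1>>C1CCC([n:9]2[cH:8][c:6](-c3c(-c4nc(sc4)Nc4cccc(C)c4)ccnc3)[n:1][n:5]2)CC1`. On the left stands the substrate. It is a pyridine ring with a terminal alkyne on one carbon, and C6 is triple-bonded to C8. C8 carries the hydrogen. The neighbouring ring carbon holds a thiazole, and that thiazole bears an amino nitrogen joined to a methyl-substituted phenyl ring. Beside the substrate stands the cyclohexyl azide. Its chain runs N9, N5, N1, with N9 on the cyclohexyl ring. On the right I see a new five-membered ring, a triazole. Its atoms are C6, C8, N9, N5 and N1. I read off the changes. C8-N9 forms. C6-N1 forms. C8 keeps its hydrogen, and N9 keeps the cyclohexyl ring.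

As drawn, the step is a cycloaddition of an azide to a terminal alkyne that gives the 1,4-triazole.

Before any number, I set down a forecast. The forecaster was given the structures, the changing bonds, the method and what was asked, but no number. The forecaster reasoned that the azide and the alkyne should both bend away from linearity. It thought this bending should be the main price of the barrier. It reasoned that the pyridine ring conjugated with the triple bond should help a little. The forecaster judged that dispersion between the two large partners should lower the barrier slightly. The forecaster concluded with one figure for the barrier.

Then the forming bonds. The forecaster reasoned that bonding should build up more readily at C8, the less hindered carbon. It reasoned that charge developing on C6 could be stabilised by the aryl ring. It expected the substituted nitrogen N9 to bond somewhat ahead of the terminal N1. The forecaster concluded that C8-N9 should be the shorter forming bond and C6-N1 the longer, with a figure for each.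

Now I go to the calculation.

Behind the geometries and energies stands OrbMol v2, a neural network potential. The potential was fitted to ωB97M-V with def2-TZVPD. A small network trained on related steps at the potential's target DFT level corrected geometries and energies alike. Numbers mean gas-phase electronic energy, measured from the separate molecules.

I want the height next. The reactants face an activation barrier of 12.5 kcal/mol. The blind guess of 17.0 kcal/mol for the barrier lay 4.5 kcal/mol too high. The barrier comes from one starting conformer.

For the step as a whole I write down a -79.1 kcal/mol reaction energy, between the separate, relaxed molecules of the two sides.

Now I compare the pictures, and I take the product ring next. The product shows C8-N9 of length 1.35 Å at the product end of the path and a C6-N1 distance of 1.36 Å at the product end of the path.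

I need one convention for the saddle point. Wiberg bond orders and charges were computed with GFN2-xTB.

The saddle point has a bond order of 0.28 for C8-N9 in the transition state and a bond order of 0.25 for C6-N1. Between the alkyne carbons I note a bond order of 2.51 for C8-C6. Along the azide chain I note a bond order of 1.47 for N9-N5 and a bond order of 2.08 for N5-N1.

I commit to those and turn to distances. The optimised saddle point shows C8-N9 at 2.11 Å. The forecast of 2.10 Å for C8-N9 came out 0.01 Å too short.

Then the other new link. This structure has C6-N1 measuring 2.16 Å in the transition state. The guess of 2.26 Å for C6-N1 came out 0.10 Å too long.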